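The question is which atoms of this step change their bonds and what stands at each of them. In the reaction as drawn, `C1CC1[CH2:8][OH:7].C1CC1[N:2]=[CH2:1]>>C1CC1[CH:8]=[O:7].C1CC1[NH:2][CH3:1]`, a cyclopropyl ring sits on C8 and a second cyclopropyl ring sits on N2. The step drawn here, read from left to right, is an uncatalysed transfer of two hydrogens from an alcohol to an imine.

On the left stands cyclopropylmethanol, whose carbon C8 bears the ring, the hydroxyl oxygen O7, H8 and one further hydrogen, with H7 on O7. Its partner is an imine: N2 bears its ring and is double-bonded to C1, a methylene end with two hydrogens. On the right stand two molecules. One is cyclopropanecarbaldehyde, in which C8 bears the ring, one hydrogen and O7. The other is an amine: N2 bears the ring, the former H7 and C1, and C1 is a methyl group with the former H8 as its third hydrogen. H8 passes from C8 to C1: H8-C8 breaks and H8-C1 forms. H7 passes from O7 to N2: O7-H7 breaks and H7-N2 forms. C8-O7 rises to a double bond, and C1-N2 drops to a single bond.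

One set of geometries, optimised at B3LYP-D3(BJ)/def2-SVP, serves both levels; all energies are electronic energies in the gas phase; each reaction energy is taken between the separate, relaxed molecules of the two sides. For this step the calculation gives a reaction energy of -11.4 kcal/mol at B3LYP-D3(BJ)/def2-SVP and of -9.6 kcal/mol at B3LYP-D3(BJ)/def2-TZVP; that is a shift of +1.8 kcal/mol. Among the 168 steps counted for this class, the same change of level shifts the reaction energy by +2.1 kcal/mol in the median, by +1.2 kcal/mol to +3.2 kcal/mol in eight of ten; this step, one of those counted, lies inside that span. For a further step of this class, the class's rule gives its reaction energy at B3LYP-D3(BJ)/def2-TZVP as the one at B3LYP-D3(BJ)/def2-SVP plus 2.1 kcal/mol; the margin is 1.1 kcal/mol, that span's farthest reach from its median; that margin is on the change of level alone. Applied to this step, the rule turns -11.4 kcal/mol into -9.3 kcal/mol (plus 2.1 kcal/mol); at B3LYP-D3(BJ)/def2-TZVP the calculation gives -9.6 kcal/mol; 0.3 kcal/mol apart, inside the margin.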